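I start with what is drawn. The azide `N#CC[N:1]=[N+:9]=[N-:3]` carries a cyanomethyl group on N1; N9 sits in the middle and N3 is the free end. The alkyne `[CH:5]#[C:2]C#N` has a cyano group on C2 and a hydrogen on C5. In the product `N#CC[n:1]1[n:9][n:3][cH:5][c:2]1C#N` these atoms share a five-membered ring. N1-C2 forms. N3-C5 forms. The cyano-bearing carbon ends up next to the nitrogen that carries the cyanomethyl group.

What would one expect from the structures alone? The forecaster reasoned that the cyano group on the alkyne should make it a willing acceptor of density from the azide. It reasoned that the cyanomethyl group would dull the azide somewhat. The forecaster thought this orientation was the poorer pairing of the ends, so it expected an extra cost on the barrier. It also expected a price for bending both partners as the ring closes. For the reaction energy, the forecaster argued that trading two pi bonds for two sigma bonds in a new ring should release much energy, and it thought the cyano group on the ring would take some of that back.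

Now I need numbers, so I fix the convention: energies are given in electronic energy at ωB97M-V/def2-TZVP//B3LYP-D3(BJ)/def2-SVP in the gas phase, unless something else is named, and a barrier is counted from the separated molecules. For this saddle point the calculation finds a barrier in electronic energy above the separated molecules at ωB97M-V/def2-TZVP//B3LYP-D3(BJ)/def2-SVP in the gas phase that comes to 17.2 kcal/mol. On the height of that climb, the blind forecast of 16.0 kcal/mol for the barrier in electronic energy above the separated molecules at ωB97M-V/def2-TZVP//B3LYP-D3(BJ)/def2-SVP in the gas phase was 1.2 kcal/mol too low, which counts as a hit. The other side of the step comes next. The blind forecast of -55.0 kcal/mol for the reaction energy in electronic energy between the separate, relaxed molecules of the two sides at ωB97M-V/def2-TZVP//B3LYP-D3(BJ)/def2-SVP in the gas phase was 16.8 kcal/mol too high.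

That was the bare electronic energy. I move on, one kind of energy per step. Zero-point energy comes in: going from electronic energy to electronic energy with zero-point energy at B3LYP-D3(BJ)/def2-SVP in the gas phase moves the barrier, counted from the separated molecules, by 0.6 kcal/mol, which counts as about the same. Next is enthalpy. The enthalpy of activation is the difference in heat content between saddle point and starting molecules, with vibrational and thermal terms included. Here going from electronic energy to enthalpy at B3LYP-D3(BJ)/def2-SVP in the gas phase moves the barrier, counted from the separated molecules, by 0.0 kcal/mol, which counts as about the same. Then free energy. I commit to the harmonic treatment: going from electronic energy to free energy (harmonic, 1 atm) at B3LYP-D3(BJ)/def2-SVP in the gas phase raises the barrier, counted from the separated molecules, by 11.4 kcal/mol. With that shift in place, the saddle point has a barrier in free energy (harmonic, 1 atm) above the separated molecules at ωB97M-V/def2-TZVP//B3LYP-D3(BJ)/def2-SVP in the gas phase that comes to 28.7 kcal/mol. Now I change the treatment of the low modes and get a barrier in free energy (low modes after Grimme, 1 atm) above the separated molecules at ωB97M-V/def2-TZVP//B3LYP-D3(BJ)/def2-SVP in the gas phase that comes to 29.1 kcal/mol. What remains is the standard state, and with it the same saddle point shows a barrier in free energy (low modes after Grimme, 1 M) above the separated molecules at ωB97M-V/def2-TZVP//B3LYP-D3(BJ)/def2-SVP in the gas phase that comes to 27.2 kcal/mol.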